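`O=[C:9]1[CH2:5][C:8](Cl)=[CH:1][C@H:4](c2ccccc2)[O:2]1>>O=[C:9]=[O:2].Cl[C:8](=[CH2:5])/[CH:1]=[CH:4]/c1ccccc1`

`C[C:8]1=[CH:1][C@H:4](c2ccccc2)[O:2][C:9](=O)[CH2:5]1>>C[C:8](/[CH:1]=[CH:4]/c1ccccc1)=[CH2:5].O=[C:9]=[O:2]`

Taken from left to right as drawn, each of the two reactions is a retro-hetero-Diels-Alder loss of carbon dioxide from a 3,6-dihydro-2-pyranone to a diene.

Both the chloro member and the methyl member begin as a single six-membered ring, built from C9, C5, C8, C1, C4 and O2, and both end as two separate molecules. On the left-hand side C9 is the carbonyl carbon of the ring ester, O2 links it to C4, and C4 bears a phenyl ring. On the right-hand side of each reaction stand carbon dioxide, which holds C9 and O2, and an open-chain diene, which holds C5, C8, C1 and C4. Two ring bonds are gone: C5-C9 breaks and C4-O2 breaks. O2-C9 rises to a double bond, as do C5-C8 and C1-C4. C8-C1, double in the ring, drops to a single bond. The one group changed between the members is the one on C8: a chlorine atom in the chloro member, a methyl group in the methyl member. On the left-hand side that group sits on the ring alkene carbon C8, next to C5. On the right-hand side it sits on C8 as an inner carbon of the diene, with C5 as the methylene end. On each side C8 is an atom whose bonds change, through C5-C8 and C8-C1.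

Only the level changes; the reaction energies stay electronic and in the gas phase; lower means further towards the negative; at 1.0 kcal/mol or less apart, two reaction energies are too close to call; at neither level is a structure relaxed again: reactants and products stand as optimised at B3LYP-D3(BJ)/def2-SVP; right-hand side less left-hand side, taken between the separate, relaxed molecules of the two sides: that is either member's reaction energy.

The chloro member's reaction energy at B3LYP/def2-SVP amounts to -9.0 kcal/mol, the methyl member's to -7.8 kcal/mol: the chloro member is lower in reaction energy by 1.2 kcal/mol.

At B3LYP-D3(BJ)/def2-SVP, -3.4 kcal/mol is computed as the reaction energy of the chloro member, -1.5 kcal/mol as that of the methyl member; the two differ by 1.9 kcal/mol, with the chloro member the lower.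

The difference, the methyl member's reaction energy less the chloro member's, is itself a reaction energy: that of a formal exchange, the methyl member's reaction run forwards and the chloro member's run backwards.

As the level changes, the chloro member's reaction energy shifts by +5.6 kcal/mol, the methyl member's by +6.3 kcal/mol; that takes the difference from +1.2 kcal/mol to +1.9 kcal/mol: a change of 0.7 kcal/mol.

For this class the count runs over 388 pairs, which draw on 307 reactions: a pair's difference changes by a median of 0.4 kcal/mol, against 4.5 kcal/mol for a reaction energy alone, both as sizes; in eight pairs out of ten the change is 0.9 kcal/mol or less; a lower member is named at B3LYP/def2-SVP in 277 pairs; at B3LYP-D3(BJ)/def2-SVP that member stays lower in 259, gives way in none, and the call is too close in 18; the pairs counted for the class include this pair.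

Given a further pair from this class, take the difference at B3LYP-D3(BJ)/def2-SVP to be its value at B3LYP/def2-SVP: within 0.9 kcal/mol of that value eight times out of ten; of the 277 ranked pairs the ranking survives in 259; a difference changes by 0.4 kcal/mol in the median, a reaction energy on its own shifts by 4.5 kcal/mol: at least twice as much; the accuracy of either level is not what these counts test.

Held against that rule, this pair's difference changes by 0.7 kcal/mol, within the rule's 0.9 kcal/mol; the chloro member stays the lower member, at B3LYP/def2-SVP and at B3LYP-D3(BJ)/def2-SVP.

How often such an estimate holds was counted on some computed cases of the class; for further cases it may hold less often.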